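In `C[Se@:1](=[O:3])[C:7](C)(C(CC#N)CC#N)[CH3:5]>>C[Se:1][OH:3].C[C:7](C(CC#N)CC#N)=[CH2:5]`, the H5-O3 bond has to form, while the H5-C5 and C7-Se1 bonds have to break. As drawn, from left to right, this step is a selenoxide syn elimination. In the reactant, Se1 carries a methyl group, O3 and C7. C7 in turn carries two methyl groups, one of which is C5 with its H5, and a carbon bearing two cyanomethyl arms. The atoms O3, Se1, C7, C5 and H5 thus make up a connected chain in the drawing, and the H5-O3 bond joins its two ends. The Se1-O3 bond drops to a single bond, and the C5-C7 bond rises to a double bond. The products are `C[Se:1][OH:3]`, where Se1 keeps its methyl group and the former H5 sits on O3, and `C=C(C)C(CC#N)CC#N`, the alkene that carries the two cyanomethyl arms.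

The saddle point and the minima on both sides were optimised at B3LYP-D3(BJ)/def2-SVP in the gas phase. At that saddle point the reacting atoms form a ring of five atoms. The levels M06-2X/6-31G(d) and M06-2X/def2-TZVP enter as single points on those optimised structures. How high is the barrier at the geometry's own level? What do the two single-point levels give for this saddle point? And where do the two sides of the reaction stand at each of the three levels?

For all of these questions, unless something else is named, an energy here is an electronic energy at B3LYP-D3(BJ)/def2-SVP in the gas phase and a barrier is counted from the reactant at its lowest located minimum. On the geometry's own level the step faces a barrier that comes to 14.3 kcal/mol in electronic energy above the reactant at its lowest located minimum at B3LYP-D3(BJ)/def2-SVP in the gas phase. The single point at the first of the other levels gives a barrier that comes to 21.3 kcal/mol in electronic energy above the reactant at its lowest located minimum at M06-2X/6-31G(d)//B3LYP-D3(BJ)/def2-SVP in the gas phase. The second single point brings a barrier that comes to 22.2 kcal/mol in electronic energy above the reactant at its lowest located minimum at M06-2X/def2-TZVP//B3LYP-D3(BJ)/def2-SVP in the gas phase.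

Now the two sides of the reaction, each taken as separate molecules. The geometry's own level assigns the step a reaction energy of 0.7 kcal/mol in electronic energy between the separate, relaxed molecules of the two sides at B3LYP-D3(BJ)/def2-SVP in the gas phase. The first single-point level gives a reaction energy of -0.2 kcal/mol in electronic energy between the separate, relaxed molecules of the two sides at M06-2X/6-31G(d)//B3LYP-D3(BJ)/def2-SVP in the gas phase. The second brings a reaction energy of -1.3 kcal/mol in electronic energy between the separate, relaxed molecules of the two sides at M06-2X/def2-TZVP//B3LYP-D3(BJ)/def2-SVP in the gas phase.

How far does each single-point barrier stand from the barrier at the geometry's own level? Taking the levels in the same order, from B3LYP-D3(BJ)/def2-SVP to M06-2X/6-31G(d)//B3LYP-D3(BJ)/def2-SVP the barrier, counted from the reactant at its lowest located minimum, rises by 7.0 kcal/mol; both barriers are in electronic energy in the gas phase. For the remaining level, from B3LYP-D3(BJ)/def2-SVP to M06-2X/def2-TZVP//B3LYP-D3(BJ)/def2-SVP the barrier, counted from the reactant at its lowest located minimum, rises by 7.9 kcal/mol; both barriers are in electronic energy in the gas phase.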